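Notes to self, reading the drawing: `C[C:5]([CH3:6])=[C:2](C)[CH-:9][N+:7]#[C:8]c1ccc(C#N)cc1>>C[C:5](=[CH2:6])/[C:2](C)=[CH:9]\[N:7]=[CH:8]\c1ccc(C#N)cc1`. On the left, C8 bears a benzene ring with a cyano group para to it and has no hydrogen; C6 is a methyl carbon on C5, and H6 is one of its three hydrogens; C5 and C2 each carry one further methyl group. The step drawn here, read from left to right, is a [1,6] shift of hydrogen from a methyl group, cis to the dipole on the far carbon of the vinyl group, to the nitrile carbon of a C-vinyl nitrile ylide, giving a 2-azatriene.

The left side is one overall neutral molecule with separated formal charges, plus on N7 and minus on C9, and N7 is triply bonded to C8. The right side is one neutral molecule with no formal charges: an open chain C6, C5, C2, C9, N7, C8 with double and single bonds alternating along it. New on the right is H6-C8, which forms and gives C8 its one hydrogen. Gone is H6-C6, which breaks and leaves C6 as a methylene end with two hydrogens. C6-C5 rises to a double bond, C5-C2 drops to a single bond, and C2-C9 rises to a double bond. The link from the nitrogen to the aryl-bearing carbon is drawn triple on the left and double on the right. The product is drawn with C5 and N7 cis across C2-C9, and with C9 and the aryl ring trans across the carbon-nitrogen double bond, placing H6 on the same side as C9.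

For both reaction energies the reactant side's energy is taken off the product side's: a difference between the reactant and the product, each at its lowest located minimum; energies, geometries and harmonic frequencies alike come from B3LYP-D3(BJ)/def2-SVP, gas phase; in this class one molecule becomes another; 298.15 K, every species an ideal gas at 1 atm; the entropy term means minus the temperature times the entropy of the product side less that of the reactant side, so lost entropy shows as a plus. The electronic reaction energy of this step, -25.9 kcal/mol, becomes -22.4 kcal/mol in free energy: the correction amounts to +3.5 kcal/mol. Zero-point energy and thermal enthalpy give +0.7 kcal/mol of the correction, the entropy term +2.8 kcal/mol. Whatever the class, over 17,607 computed steps in which one molecule becomes another, the largest with 26 non-hydrogen atoms, the median of the corrections is +0.1 kcal/mol and four in five fall between -1.6 kcal/mol and +3.1 kcal/mol; where no class is known, the rule by the count of molecules adds nothing to the electronic reaction energy; keep a margin of 3.0 kcal/mol. +2.2 kcal/mol is the median correction of 166 counted steps of this one class; four in five of them lie from +1.3 kcal/mol to +3.2 kcal/mol; the step told here stands over that range. The reaction energy in free energy of a further step of this class is estimated as its electronic reaction energy plus 2.2 kcal/mol, the margin being 1.0 kcal/mol, which is that range's greatest distance from the median and holds at least four in five of the counted corrections; a margin here is on the correction alone, not on the reaction energy's own accuracy. This step by the count of molecules: -25.9 kcal/mol unchanged, against -22.4 kcal/mol from the calculation, a gap of 3.5 kcal/mol, outside the count's margin of 3.0 kcal/mol. By the class's median, -25.9 kcal/mol plus 2.2 kcal/mol, the estimate for this step is -23.7 kcal/mol: a gap of 1.3 kcal/mol to the computed -22.4 kcal/mol, outside the class's margin of 1.0 kcal/mol; of the two the class's rule lands nearer.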